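`COC(=O)[C:3]#[N+:5][S-:8].CO[C:7]1=[CH:1]CCC1=O`

C3-C7 and S8-C1 are the two bonds to be made in `COC(=O)[C:3]#[N+:5][S-:8].CO[C:7]1=[CH:1]CCC1=O>>COC(=O)[C:3]1=[N:5][S:8][C@@H:1]2CCC(=O)[C@:7]12OC`. The step drawn here, read from left to right, is a 1,3-dipolar cycloaddition of a nitrile sulfide to an alkene.

What does each molecule bring to these bonds? The nitrile sulfide is a chain of three atoms, C3, N5 and S8. C3 is triple-bonded to N5 and carries a methyl ester group as its one other substituent. N5 bears the formal positive charge, and S8, at the open end of the chain, bears the formal negative charge.

And the alkene? It is a five-membered carbocycle with a ketone in the ring. Its double bond joins C7 to C1. C7 carries a methoxy group and is bonded to the ketone carbon. C1 carries one hydrogen and is bonded to a ring methylene.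

Which end of the chain bonds to which end of the alkene? The ester-bearing carbon C3 bonds to the methoxy-bearing carbon C7, and the sulfur S8 bonds to C1, the alkene carbon with the hydrogen.

Which bonds change order? C7-C1 drops to a single bond. C3-N5, drawn triple in the nitrile sulfide, is drawn double in the product. No bond between two atoms is lost outright.

What is new in the product? A ring of five atoms, C3, N5, S8, C1 and C7, is fused to the carbocycle along C7-C1. C7 now bears the methoxy group, C3, C1 and the ketone carbon, and C1 bears S8 and its hydrogen. Both are stereocentres as drawn, and the formal charges are gone.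

Barriers from the separated molecules, in electronic energy, in the gas phase, on geometries optimised at B3LYP-D3(BJ)/def2-SVP.

At B3LYP-D3(BJ)/def2-SVP this step's barrier is 3.6 kcal/mol, at B3LYP-D3(BJ)/def2-TZVP 8.3 kcal/mol: a move by +4.7 kcal/mol. In its class, 453 steps computed alike, the same change comes to +3.0 kcal/mol in the median and to between +2.2 kcal/mol and +4.1 kcal/mol in eight of ten: this step lies over the upper end of that span. Add the class's median to a barrier at B3LYP-D3(BJ)/def2-SVP: in eight of ten or more of these steps the sum lay within 1.1 kcal/mol of the barrier at B3LYP-D3(BJ)/def2-TZVP; on a next step of the class allow for as much. For this step the sum is 6.6 kcal/mol and the barrier at B3LYP-D3(BJ)/def2-TZVP 8.3 kcal/mol: 1.7 kcal/mol apart, outside the allowance.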